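Notes to self on this step, groups on the reacting atoms to start with. The reaction as drawn: `CC(C)(C)[C:2]#[N+:5][CH2-:9].CC[C:3]#[CH:6]>>CC[C:3]1=[CH:6][CH2:9][N:5]=[C:2]1C(C)(C)C`. As drawn, from left to right, this step is a 1,3-dipolar cycloaddition of a nitrile ylide to an alkyne. In the first reactant, a tert-butyl group sits on C2, which is triply bonded to N5. N5 carries the positive charge and also holds C9, a methylene end with the negative charge. The second reactant is a terminal alkyne, with an ethyl group on C3 and one hydrogen on C6. Two bonds form: C2-C3 joins the tert-butyl carbon to the ethyl-bearing alkyne carbon, and C9-C6 joins the methylene end to the terminal alkyne carbon. The triple bond between C3 and C6 is drawn as a double bond in the product, and the carbon-nitrogen triple bond at C2 is drawn as a double bond too. What is new in `CC[C:3]1=[CH:6][CH2:9][N:5]=[C:2]1C(C)(C)C` is a neutral five-membered ring of C2, C3, C6, C9 and N5, in which C9 is a ring methylene between N5 and C6.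
On geometries from B3LYP-D3(BJ)/def2-SVP throughout: electronic energies in the gas phase, with barriers from the separated molecules. At B3LYP-D3(BJ)/def2-SVP this step's barrier is 6.0 kcal/mol, at B3LYP-D3(BJ)/def2-TZVP 7.6 kcal/mol: a move by +1.6 kcal/mol. The median move among 415 steps of its class computed alike is +1.6 kcal/mol; between +1.3 kcal/mol and +2.2 kcal/mol fall eight of ten moves: this step lies inside that span. On a next step computed alike the B3LYP-D3(BJ)/def2-SVP barrier and the class's median together estimate the barrier that B3LYP-D3(BJ)/def2-TZVP would give, allowance 0.6 kcal/mol: eight of ten or more of the steps counted came within the allowance. With no median added, this step's two barriers, 6.0 kcal/mol and 7.6 kcal/mol, are 1.6 kcal/mol apart; the sum comes to 7.6 kcal/mol with the median, 0.0 kcal/mol away: within the allowance. This step is one of the 415 steps counted.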